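At the reactant end of the path stand two charged partners, a chloride anion and an onium cation: `[Cl-:6].CC(C)[CH2:3][N+:5](C)(C)C>>CC(C)[CH2:3][Cl:6].C[N:5](C)C`. Read the cation from its nitrogen. N5 carries three methyl groups and the methylene carbon C3, and it bears the formal positive charge. C3 is joined to N5, to two hydrogens and to a carbon that holds two methyl groups and one hydrogen. Cl6 is a lone anion, bonded to nothing, with the formal negative charge.

The right side of the reaction shows what must change. In `CC(C)[CH2:3][Cl:6]` the carbon C3 is bonded to chlorine, and in `C[N:5](C)C` the nitrogen N5 holds its three methyl groups and bears no formal charge. So Cl6-C3 forms and C3-N5 breaks. Both bonds meet at C3, and both molecules on the right are neutral. The step drawn here, read from left to right, is a bimolecular nucleophilic substitution at an onium salt by an anion.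

Energies and bond orders now enter the account. Energies are given in electronic energy at B3LYP-D3(BJ)/ma-def2-SVP (with p functions on hydrogen) in a conductor-like polarizable continuum model of acetonitrile and a barrier is counted from the complex of the two partners, unless something else is named; the geometries were optimised in that medium too. Bond orders are Wiberg bond orders in the IAO basis. Where do Cl6, C3 and N5 stand near the start of the stretch in which the bonds change? At 4% of the stretch of the path in which the bonds change, the electronic energy at B3LYP-D3(BJ)/ma-def2-SVP (with p functions on hydrogen) in a conductor-like polarizable continuum model of acetonitrile is 14.8 kcal/mol above the complex of the two partners, with Cl6-C3 at 2.89 Å (bond order 0.04), C3-N5 at 1.68 Å (0.83). Along the path the bonds change in one stage.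

The next matter is the height of the pass between the two ends of the path. How high is it? The calculation finds a barrier that comes to 36.4 kcal/mol above the complex of the two partners, in electronic energy at B3LYP-D3(BJ)/ma-def2-SVP (with p functions on hydrogen) in a conductor-like polarizable continuum model of acetonitrile. Beside it stands a barrier that comes to 38.9 kcal/mol above the complex of the two partners, in electronic energy at ωB97M-V/def2-TZVP//B3LYP-D3(BJ)/ma-def2-SVP (with p functions on hydrogen) in a conductor-like polarizable continuum model of acetonitrile.

Where along the stretch does the transition state lie? The transition state is reached at 62% of the stretch of the path in which the bonds change.

How far have the two changing bonds come there in bond order? At the transition state the two forming and breaking bonds stand, on average, at 61% of their change in bond order; under 40% counts as early and over 60% as late, so it is late; the per cent of the stretch measures something else, the place on the way.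

What lengths and bond orders do Cl6-C3 and C3-N5 have at that point? At 62% of the stretch of the path in which the bonds change, the electronic energy at B3LYP-D3(BJ)/ma-def2-SVP (with p functions on hydrogen) in a conductor-like polarizable continuum model of acetonitrile is 36.4 kcal/mol above the complex of the two partners, with Cl6-C3 at 2.34 Å (bond order 0.48), C3-N5 at 2.34 Å (0.27). The point at 62% of that stretch is not the path's end: its energy stands 10.8 kcal/mol above the minimum at the product end of the path. Next comes a reaction energy that comes to 25.6 kcal/mol between the minima at the two ends of the path, in electronic energy at B3LYP-D3(BJ)/ma-def2-SVP (with p functions on hydrogen) in a conductor-like polarizable continuum model of acetonitrile.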